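Look first at what sits on the atoms that will react. You have the diene `Br[C:7]([CH:2]=[CH2:5])=[CH2:3]` and the dienophile `COC(=O)[C:9](CO)=[CH2:1]`. On the diene the bromine stands on C7, an inner carbon, and C7 carries the methylene end C3. The other inner carbon, C2, bears a hydrogen and carries the methylene end C5. On the dienophile, C1 is a bare methylene end, whereas C9 carries both the methoxycarbonyl group and the hydroxymethyl group.

Where does the fork open? Two ends of the diene can meet two ends of the dienophile in two ways. In the para pairing, C5-C9 and C3-C1 form, as drawn for the exo para path: `Br[C:7]([CH:2]=[CH2:5])=[CH2:3].COC(=O)[C:9](CO)=[CH2:1]>>COC(=O)[C@@:9]1(CO)[CH2:5][CH:2]=[C:7](Br)[CH2:3][CH2:1]1`. In the meta pairing, C5-C1 and C3-C9 form, as drawn for the exo meta path: `Br[C:7]([CH:2]=[CH2:5])=[CH2:3].COC(=O)[C:9](CO)=[CH2:1]>>COC(=O)[C@@:9]1(CO)[CH2:3][C:7](Br)=[CH:2][CH2:5][CH2:1]1`. Either way, C2-C7 rises to a double bond, while C5-C2, C7-C3 and C9-C1 each drop to a single bond. At every transition state the reacting atoms form a ring of six atoms. Each pairing also comes in two shapes: on an endo path the methoxycarbonyl group points towards the diene's two inner carbons, and on an exo path it points away from them. That gives you four paths from one pair of molecules.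

Which of the four would you pick from the structures alone? The forecaster reasoned that the bromine on C7 would polarise the diene and make C5 its more nucleophilic end, which is probably mistaken, as bromine's weak pi donation should favour C3. The forecaster reasoned that the ester group would make C1 the more electrophilic end of the dienophile. The forecaster thought that the para pairing would suit both polarisations, which is wrong with C5 taken as the nucleophilic end, since that pairing joins C1 to C3. The forecaster argued that C3 would meet extra repulsion from the quaternary carbon C9 on the meta paths. The forecaster judged that both para transition states would lie below both meta ones. The forecaster expected that each endo path would lie below its exo partner because the ester carbonyl could overlap with the developing pi system of the diene.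

The level is ωB97M-V/def2-TZVP//B3LYP-D3(BJ)/def2-SVP in the gas phase, the energies are given in electronic energy and a barrier is counted from the separated molecules, unless something else is named. For the four barriers, the blind forecast that the barriers would rise in the order the endo para path, the exo para path, the endo meta path and the exo meta path stays open: the calculation does not settle it: in rising order of the barrier in electronic energy above the separated molecules at ωB97M-V/def2-TZVP//B3LYP-D3(BJ)/def2-SVP in the gas phase: the exo para path, 17.1 kcal/mol, and the endo meta path, 17.8 kcal/mol, and the endo para path, 17.8 kcal/mol, and the exo meta path, 17.9 kcal/mol, about the same.

How far have the new bonds come at each transition state? The bond orders are of Wiberg's kind, in the IAO basis, at B3LYP-D3(BJ)/def2-SVP. The transition state is early in all four paths. Take the exo para path: C3-C1 has covered 43% of the way to its product bond order at the transition state of the exo para path, and C5-C9 has covered 23% of the way to its product bond order. The endo para path makes the same two bonds: C3-C1 has covered 46% of the way to its product bond order at the transition state of the endo para path, and C5-C9 has covered 22% of the way to its product bond order. Now turn to the exo meta path: C5-C1 has covered 41% of the way to its product bond order at the transition state of the exo meta path, and C3-C9 has covered 24% of the way to its product bond order. The endo meta path makes those two bonds as well: C5-C1 has covered 43% of the way to its product bond order at the transition state of the endo meta path, and C3-C9 has covered 25% of the way to its product bond order.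

What separates the two para paths in energy? The barrier in electronic energy above the separated molecules at ωB97M-V/def2-TZVP//B3LYP-D3(BJ)/def2-SVP in the gas phase of the endo para path and that of the exo para path lie 0.7 kcal/mol apart, which counts as about the same. The exo para path and the endo para path lie too close to name a winner. Now set the exo para path beside each meta path. The barrier in electronic energy above the separated molecules at ωB97M-V/def2-TZVP//B3LYP-D3(BJ)/def2-SVP in the gas phase of the exo para path and that of the endo meta path lie 0.7 kcal/mol apart, which counts as about the same. The barrier in electronic energy above the separated molecules at ωB97M-V/def2-TZVP//B3LYP-D3(BJ)/def2-SVP in the gas phase of the exo meta path and that of the exo para path lie 0.8 kcal/mol apart, which counts as about the same. Across all four paths the calculation has a range of 0.8 kcal/mol between the lowest and the highest value of the barrier in electronic energy above the separated molecules at ωB97M-V/def2-TZVP//B3LYP-D3(BJ)/def2-SVP in the gas phase in the series.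

And the balance between the two new bonds inside each transition state? For the para pairing, C3-C1 is further along than C5-C9 at the transition state of the exo para path, and at the transition state of the endo para path, C3-C1 is further along than C5-C9. For the meta pairing, C5-C1 is further along than C3-C9 at the transition state of the endo meta path, and at the transition state of the exo meta path, C3-C9 is less advanced than C5-C1. One figure can carry that balance. The para paths show a synchronicity of 0.70 at the transition state of the exo para path and a synchronicity of 0.65 at the transition state of the endo para path. The meta paths show a synchronicity of 0.72 at the transition state of the endo meta path and a synchronicity of 0.74 at the transition state of the exo meta path.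

Last, what do you get at the far end of each path, once the ring is closed? In rising order of the reaction energy in electronic energy between the separate, relaxed molecules of the two sides at ωB97M-V/def2-TZVP//B3LYP-D3(BJ)/def2-SVP in the gas phase: the endo para path, -49.0 kcal/mol, and the exo para path, -49.0 kcal/mol, and the endo meta path, -48.9 kcal/mol, and the exo meta path, -48.9 kcal/mol, about the same.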